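The bonds to be made in `CC(=O)[C:3]#[N+:1][S-:8].C[C:6](C)=[CH:2]CC#N>>CC(=O)[C:3]1=[N:1][S:8][C@H:2](CC#N)[C:6]1(C)C` are C3-C6 and S8-C2, and no bond is drawn as breaking. As drawn, from left to right, this step is a 1,3-dipolar cycloaddition of a nitrile sulfide to an alkene. The nitrile sulfide `CC(=O)[C:3]#[N+:1][S-:8]` carries an acetyl group on C3, and the alkene `C[C:6](C)=[CH:2]CC#N` carries two methyl groups on C6 and a cyanomethyl group on C2. C6-C2 drops to a single bond, C3-N1 is drawn triple on the left and double on the right, and the product `CC(=O)[C:3]1=[N:1][S:8][C@H:2](CC#N)[C:6]1(C)C` holds a five-membered ring of C3, N1, S8, C2 and C6. The saddle point and the minima on both sides were optimised at B3LYP-D3(BJ)/def2-SVP, and every other level discussed below is a single point on those geometries. Two questions are open for this one saddle point: how high does the barrier stand at each level, and what does the reaction energy come to?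

Energies are given in electronic energy at B3LYP-D3(BJ)/def2-SVP in the gas phase, unless something else is named, and a barrier is counted from the separated molecules. For the geometries as optimised, the calculation arrives at a barrier of 2.8 kcal/mol in electronic energy above the separated molecules at B3LYP-D3(BJ)/def2-SVP in the gas phase. The step as a whole carries a reaction energy of -48.2 kcal/mol in electronic energy between the separate, relaxed molecules of the two sides at B3LYP-D3(BJ)/def2-SVP in the gas phase.

What remains when the dispersion term is taken away from that level? On those geometries the calculation yields a barrier of 16.5 kcal/mol in electronic energy above the separated molecules at B3LYP/def2-SVP//B3LYP-D3(BJ)/def2-SVP in the gas phase. For the whole step it has a reaction energy of -34.7 kcal/mol in electronic energy between the separate, relaxed molecules of the two sides at B3LYP/def2-SVP//B3LYP-D3(BJ)/def2-SVP in the gas phase. As for the dispersion term itself, at B3LYP-D3(BJ)/def2-SVP, in electronic energy, the D3(BJ) dispersion term lowers the barrier, counted from the separated molecules, by 13.8 kcal/mol.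

And with the basis set exchanged on that dispersion-free level? On the same geometries this exchange brings a barrier of 17.0 kcal/mol in electronic energy above the separated molecules at B3LYP/6-31G(d)//B3LYP-D3(BJ)/def2-SVP in the gas phase. The step as a whole stands at a reaction energy of -35.2 kcal/mol in electronic energy between the separate, relaxed molecules of the two sides at B3LYP/6-31G(d)//B3LYP-D3(BJ)/def2-SVP in the gas phase. In electronic energy in the gas phase, the change from B3LYP-D3(BJ)/def2-SVP to B3LYP/6-31G(d)//B3LYP-D3(BJ)/def2-SVP raises the barrier, counted from the separated molecules, by 14.2 kcal/mol.

A different functional with a dispersion term comes next, starting from the basis set of the geometry. On the same geometries it yields a barrier of 2.6 kcal/mol in electronic energy above the separated molecules at PBE0-D3(BJ)/def2-SVP//B3LYP-D3(BJ)/def2-SVP in the gas phase. For the whole step there is a reaction energy of -57.1 kcal/mol in electronic energy between the separate, relaxed molecules of the two sides at PBE0-D3(BJ)/def2-SVP//B3LYP-D3(BJ)/def2-SVP in the gas phase. In electronic energy in the gas phase, the change from B3LYP-D3(BJ)/def2-SVP to PBE0-D3(BJ)/def2-SVP//B3LYP-D3(BJ)/def2-SVP moves the barrier, counted from the separated molecules, by 0.2 kcal/mol, which counts as about the same.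

The basis set is then exchanged on that functional. The calculation now has a barrier of 6.3 kcal/mol in electronic energy above the separated molecules at PBE0-D3(BJ)/def2-TZVP//B3LYP-D3(BJ)/def2-SVP in the gas phase. The step as a whole carries a reaction energy of -53.7 kcal/mol in electronic energy between the separate, relaxed molecules of the two sides at PBE0-D3(BJ)/def2-TZVP//B3LYP-D3(BJ)/def2-SVP in the gas phase. In electronic energy in the gas phase, the change from B3LYP-D3(BJ)/def2-SVP to PBE0-D3(BJ)/def2-TZVP//B3LYP-D3(BJ)/def2-SVP raises the barrier, counted from the separated molecules, by 3.6 kcal/mol.

One further level remains, with a functional of its own. On those geometries it comes to a barrier of 8.0 kcal/mol in electronic energy above the separated molecules at ωB97M-V/def2-TZVP//B3LYP-D3(BJ)/def2-SVP in the gas phase. For the whole step it has a reaction energy of -56.9 kcal/mol in electronic energy between the separate, relaxed molecules of the two sides at ωB97M-V/def2-TZVP//B3LYP-D3(BJ)/def2-SVP in the gas phase. In electronic energy in the gas phase, the change from B3LYP-D3(BJ)/def2-SVP to ωB97M-V/def2-TZVP//B3LYP-D3(BJ)/def2-SVP raises the barrier, counted from the separated molecules, by 5.2 kcal/mol.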